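`C[C:6]1(C)[CH:5]=[CH:1][CH:2]=[CH:7][S:3]1>>C[C:6](C)=[CH:5]/[CH:1]=[CH:2]\[CH:7]=[S:3]`

`C[C:6]1(C)[S:3][CH:7]=[CH:2][CH:1]=[C:5]1C(=O)C(F)(F)F>>C[C:6](C)=[C:5](C(=O)C(F)(F)F)/[CH:1]=[CH:2]\[CH:7]=[S:3]`

The two reactions shown share their class: either one, taken from left to right as drawn, is a six-electron ring opening of a 2H-thiopyran, in which the bond from sulfur to the saturated ring carbon breaks, to an open-chain thiocarbonyl compound with a cis middle double bond.

The one change between the two structures stands on C5: the hydrogen member has a hydrogen there, and the trifluoroacetyl member has a trifluoroacetyl group. On the left-hand side, each member is a six-membered ring of one sulfur and five carbons. Going round from the sulfur, the ring atoms are S3, C6, C5, C1, C2 and C7, and C7 is bonded back to S3. On the right-hand side, each member is an open chain with S3 at one end and C6 at the other. The bond changes are the same in both members. S3-C6 breaks, and the right-hand side has no bond between atoms that were unbonded on the left-hand side. S3-C7, C6-C5 and C1-C2 each rise to a double bond. C5-C1 and C2-C7 each drop to a single bond. The trifluoroacetyl group is attached to C5 through its carbonyl carbon on both sides, so it sits directly on an atom whose bonds change. On the left-hand side, C5 stands next to C6, one end of the bond that breaks. On the right-hand side, C5 is the partner of C6 in a double bond.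

Lower means more negative or less positive, and a lower member is named only where the two differ by more than 1.0 kcal/mol; the same structures, those optimised in the gas phase, are used in both media; only the medium changes; the reaction energies stay electronic and at B3LYP-D3(BJ)/def2-SVP; one definition serves both members: right-hand side less left-hand side, taken between the reactant and the product, each at its lowest located minimum. Taken in the gas phase, the reaction energy is 10.9 kcal/mol in the hydrogen member's case and 20.0 kcal/mol in the trifluoroacetyl member's: a difference of 9.1 kcal/mol, and the hydrogen member lies lower. In a conductor-like polarizable continuum model of acetonitrile, 8.2 kcal/mol is computed as the reaction energy of the hydrogen member, 18.4 kcal/mol as that of the trifluoroacetyl member; the difference comes to 10.2 kcal/mol, and the lower value belongs to the hydrogen member. On paper, the trifluoroacetyl member's reaction forwards and the hydrogen member's backwards add up to an exchange, whose energy is the trifluoroacetyl member's reaction energy less the hydrogen member's. The shifts from the gas phase to the conductor-like model of acetonitrile are -2.7 kcal/mol (the hydrogen member) and -1.6 kcal/mol (the trifluoroacetyl member); the difference reads +9.1 kcal/mol in the gas phase and +10.2 kcal/mol in the conductor-like model of acetonitrile and so changes by 1.1 kcal/mol. In this class, where 222 pairs of 205 reactions are counted, a reaction energy shifts by 1.5 kcal/mol in the median, a difference by 0.6 kcal/mol (sizes only); eight in ten differences change by 1.3 kcal/mol at most; a lower member can be named in the gas phase in 181 pairs: in the conductor-like model of acetonitrile the same member is lower in 173, the other in none, and the call is too close in 8; this pair was itself counted. On a further pair from this class, carry the difference in the gas phase over unchanged; eight times out of ten the difference in the conductor-like model of acetonitrile lies within 1.3 kcal/mol of that; of the 181 ranked pairs the ranking survives in 173; one reaction energy alone shifts by 1.5 kcal/mol in the median, at least double the 0.6 kcal/mol of a difference; the accuracy of the continuum model is not what these counts test. For this pair the rule is off by 1.1 kcal/mol, a miss within the 1.3 kcal/mol that covers eight pairs in ten; in the gas phase as in the conductor-like model of acetonitrile, the lower reaction energy belongs to the hydrogen member.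

How often such an estimate holds was counted on some computed cases of the class; for further cases it may hold less often.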